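Two bonds have to break in `CO[C:6]1=[C:5](COC(C)=O)[CH2:9][N:1]=[N:4][CH2:2]1>>CO[C:6]([C:5](COC(C)=O)=[CH2:9])=[CH2:2].[N:1]#[N:4]`: C9-N1 and C2-N4. C9-C5 rises to a double bond, and C6-C2 rises to a double bond. N4-N1, drawn as a double bond in the ring, is the triple bond of dinitrogen on the right. C5-C6 drops to a single bond. The left side is a six-membered ring, read around as C6, C5, C9, N1, N4 and C2. C9 and C2 are its two methylene carbons, each bonded to one nitrogen and to one carbon of the C5-C6 double bond. C5 carries the acetoxymethyl group and C6 the methoxy group; neither group has a bond among those that change. On the right, C9 and C2 are the methylene ends of an open chain of four carbons, and both groups stay on C5 and C6. As drawn, from left to right, this step is a retro-Diels-Alder loss of dinitrogen from a 3,6-dihydropyridazine to a diene.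

The saddle point of this step and the minima on both sides were optimised at B3LYP-D3(BJ)/def2-SVP, the geometry's own level; the other levels are single points on those geometries. How far does the barrier differ from level to level when only the functional is changed? How far when only the basis set is changed? And how high is the barrier at each level? Barriers are counted from the reactant at its lowest located minimum; unless something else is named they are given in electronic energy, in the gas phase, at B3LYP-D3(BJ)/def2-SVP.

The comparison that holds the basis set and changes the functional comes at the head. In electronic energy in the gas phase, the change from B3LYP-D3(BJ)/def2-SVP to B3LYP/def2-SVP//B3LYP-D3(BJ)/def2-SVP raises the barrier, counted from the reactant at its lowest located minimum, by 2.0 kcal/mol. Two comparisons hold the functional and change the basis set, and they are taken in turn. In electronic energy in the gas phase, the change from B3LYP-D3(BJ)/def2-SVP to B3LYP-D3(BJ)/6-31G(d)//B3LYP-D3(BJ)/def2-SVP moves the barrier, counted from the reactant at its lowest located minimum, by 0.2 kcal/mol, which counts as about the same. The other basis set comes next. In electronic energy in the gas phase, the change from B3LYP-D3(BJ)/def2-SVP to B3LYP-D3(BJ)/def2-TZVP//B3LYP-D3(BJ)/def2-SVP moves the barrier, counted from the reactant at its lowest located minimum, by 0.4 kcal/mol, which counts as about the same.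

With the shifts stated, the barriers themselves remain, taken in the same order with the geometry's own level at the head. On the geometries optimised at B3LYP-D3(BJ)/def2-SVP, the saddle point's and those of the minima on both sides, the barrier in electronic energy above the reactant at its lowest located minimum in the gas phase comes to 10.6 kcal/mol at B3LYP-D3(BJ)/def2-SVP, 12.6 kcal/mol at B3LYP/def2-SVP, 10.4 kcal/mol at B3LYP-D3(BJ)/6-31G(d) and 10.2 kcal/mol at B3LYP-D3(BJ)/def2-TZVP.

What separates the two sides of the drawn reaction at each level? For the ring on the left and the pair of products on the right, the calculation arrives at a reaction energy of -32.5 kcal/mol in electronic energy between the separate, relaxed molecules of the two sides at B3LYP-D3(BJ)/def2-SVP in the gas phase. Changing the functional brings a reaction energy of -36.7 kcal/mol in electronic energy between the separate, relaxed molecules of the two sides at B3LYP/def2-SVP//B3LYP-D3(BJ)/def2-SVP in the gas phase. Changing the basis set brings a reaction energy of -30.9 kcal/mol in electronic energy between the separate, relaxed molecules of the two sides at B3LYP-D3(BJ)/6-31G(d)//B3LYP-D3(BJ)/def2-SVP in the gas phase. The remaining level of the four brings a reaction energy of -38.8 kcal/mol in electronic energy between the separate, relaxed molecules of the two sides at B3LYP-D3(BJ)/def2-TZVP//B3LYP-D3(BJ)/def2-SVP in the gas phase.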